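The forecaster could see the drawn structures, the bonds that change and what was asked; it could see no number of the calculation. The step as drawn joins two molecules: `c1ccc(S[C:2]([CH:9]=[CH2:4])=[CH2:5])cc1.FC[CH:7]=[O:6]>>FC[C@H:7]1[CH2:4][CH:9]=[C:2](Sc2ccccc2)[CH2:5][O:6]1`. The step drawn here, read from left to right, is a hetero-Diels-Alder reaction of a diene with a heterodienophile. Partner A is `[CH2:4]=[CH:9][C:2](=[CH2:5])Sc1ccccc1`, which bears C2, C4, C5 and C9, and partner B is `[O:6]=[CH:7]CF`, which bears O6 and C7. In partner A, C2 carries the phenylthio group and is double-bonded to the methylene end C5, and C9 is double-bonded to the methylene end C4. In partner B, C7 carries the fluoromethyl group and is double-bonded to O6. C4-C7 forms and C5-O6 forms, so a six-membered ring closes that contains O6. In the drawn product, C9-C2 rises to a double bond, while C4-C9, C2-C5 and C7-O6 each drop to a single bond.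

The forecaster reasoned that the phenylthio group on C2 would act as a donor. It reasoned that the fluoromethyl group would pull electron density from C7. The forecaster concluded that C5 should be the more nucleophilic end of the diene, while C7 should be the more electrophilic end of partner B. The forecaster judged that C4 reaching C7 would be an imperfect polar match. It expected the carbon-carbon bond to be somewhat more advanced than the carbon-oxygen bond. It expected the carbon-oxygen distance to be somewhat longer than the carbon-carbon distance. The forecaster reasoned that both forming bonds should lie roughly midway between van der Waals contact and their final lengths, and it expected a central transition state. The forecaster argued that an aldehyde without a Lewis acid would be a sluggish partner. It reasoned that bringing two molecules together would add a large entropic cost to the free energy, and both costs should weigh on the barrier.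

The optimised saddle point has a single imaginary frequency of 529i cm-1. Along the path the bonds change in one stage. The new carbon-carbon link appears as a C4-C7 distance of 2.04 Å at the transition state, and the forecast of 2.08 Å for C4-C7 is 0.04 Å longer than the calculated value and counts as a hit. On the oxygen side stands a C5-O6 distance of 2.05 Å, and the forecast of 2.25 Å for C5-O6 is 0.20 Å longer than the calculated value. The ring closes with a C4-C7 distance of 1.54 Å at the product end of the path and a C5-O6 distance of 1.42 Å.

Charges are IAO charges and bond orders are Wiberg bond orders in the IAO basis, at B3LYP-D3(BJ)/def2-SVP. The saddle point carries C4-C7 with a bond order of 0.46 at the transition state and C5-O6 with a bond order of 0.34. The diene framework has C9-C2 with a bond order of 1.37, C4-C9 with a bond order of 1.43 and C2-C5 with a bond order of 1.45. The carbonyl unit has C7-O6 with a bond order of 1.43. C4-C7 has made 47% of its change in bond order, and C5-O6 has made 36% of its change in bond order. The two forming bonds have made 41% of their change in bond order on average, and the blind forecast that the transition state would be central holds: the saddle point is central.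

The energy of the step comes next. Energies are given in free energy (harmonic, 1 atm) at B3LYP-D3(BJ)/def2-TZVP//B3LYP-D3(BJ)/def2-SVP in the gas phase and a barrier is counted from the separated molecules, unless something else is named. Overall the step has a -4.7 kcal/mol reaction energy between the separate, relaxed molecules of the two sides, in free energy (harmonic, 1 atm) at B3LYP-D3(BJ)/def2-TZVP//B3LYP-D3(BJ)/def2-SVP in the gas phase. For the frontier orbitals, the gap from the HOMO of partner B to the LUMO of partner A at B3LYP-D3(BJ)/def2-SVP, 6.2 eV, is larger than the gap from the HOMO of partner A to the LUMO of partner B at B3LYP-D3(BJ)/def2-SVP, 4.6 eV. At the saddle point, the 24.5 kcal/mol of electronic energy to distort partner A, the 14.7 kcal/mol of electronic energy to distort partner B and the electronic interaction energy of -24.4 kcal/mol between them add up to the barrier of 14.8 kcal/mol in electronic energy above the separated molecules at B3LYP-D3(BJ)/def2-SVP in the gas phase. The calculation gives a barrier that comes to 36.2 kcal/mol above the separated molecules, in free energy (harmonic, 1 atm) at B3LYP-D3(BJ)/def2-TZVP//B3LYP-D3(BJ)/def2-SVP in the gas phase. The blind forecast of 32.0 kcal/mol for the barrier in free energy (harmonic, 1 atm) above the separated molecules at B3LYP-D3(BJ)/def2-TZVP//B3LYP-D3(BJ)/def2-SVP in the gas phase lies 4.2 kcal/mol under the calculated value. For steps of this kind the more reliable ωB97M-V/def2-TZVP puts the reaction energy about 8 kcal/mol lower than B3LYP-D3(BJ)/def2-TZVP does, which would make it about -13 kcal/mol in free energy for this step.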